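`FC(F)(F)O[C@H:2]1[CH2:6][c:8]2cccc[c:3]21`

What stands at the atoms that are about to react? C2 carries one hydrogen and a trifluoromethoxy group, bound through its oxygen, and it is a stereocentre. C6, its neighbour, is a methylene carbon with two hydrogens and no other group. C3 and C8 carry no hydrogen: they are the two carbons that the four-membered ring shares with the benzene ring. The step as drawn is `FC(F)(F)O[C@H:2]1[CH2:6][c:8]2cccc[c:3]21>>FC(F)(F)O/[CH:2]=[c:3]1\cccc[c:8]1=[CH2:6]`.

As drawn, from left to right, this step is an electrocyclic ring opening of a cyclobutene.

How is the reactant built? A benzene ring is fused to a four-membered carbon ring, and that ring runs from C2 to C6, on to C8, on to C3 and back to C2. The bond C8-C3 belongs to both rings. The other four carbons of the benzene ring bear one hydrogen each and stand off the list of bonds that change.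

Which bond breaks? One does: C2-C6, the ring bond between the oxygen-bearing carbon and the methylene carbon. The four-membered ring is open from then on, and C2 and C6 stay linked through C3 and C8.

What becomes of the other bonds? C2-C3 rises to a double bond, C8-C6 rises to a double bond, and C8-C3 drops to a single bond.

What is new in the product? A six-membered carbon ring now bears two exocyclic double bonds on neighbouring ring atoms. C2, at the end of one of them, keeps its hydrogen and its trifluoromethoxy group and is no longer a stereocentre; C6, at the end of the other, is a methylene end.

Electronic energies in the gas phase, barriers from the reactant at its lowest located minimum; both levels on geometries from B3LYP-D3(BJ)/def2-SVP.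

At B3LYP/def2-SVP this step's barrier is 38.6 kcal/mol, at B3LYP-D3(BJ)/def2-SVP 37.0 kcal/mol: a move by -1.6 kcal/mol.

The 208 steps of its class computed alike show -0.7 kcal/mol in the median for that change, eight of ten between -1.0 kcal/mol and +0.1 kcal/mol: this step lies under the lower end of that span.

For a next step of this class computed alike: add the class's median to the barrier at B3LYP/def2-SVP and allow for 0.8 kcal/mol: so near the sum came to the barrier at B3LYP-D3(BJ)/def2-SVP in eight of ten or more of these steps.

Held against this step: the sum, 37.9 kcal/mol, lies 0.9 kcal/mol from the barrier at B3LYP-D3(BJ)/def2-SVP, 37.0 kcal/mol: outside the allowance.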